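`CCC[CH2:6][C:4][O:2]C`

The bonds to be made and broken in this step lie around H6, C6 and C4: `CCC[CH2:6][C:4][O:2]C>>CCC/[CH:6]=[CH:4]\[O:2]C`. The step drawn here, read from left to right, is a 1,2-shift of hydrogen in a singlet carbene. The reactant is an open-chain, uncharged molecule whose carbene centre is C4. As drawn, C4 carries two bonds and no hydrogen: one to C6 and one to O2. O2 bears a methyl group, and this methoxy group is the one substituent on C4 that holds a heteroatom. C6 is a methylene carbon: it bears H6, a second hydrogen and a propyl group, and with that propyl group it forms the butyl chain on C4. Counted from C4, the unbranched chain runs through C6 and the three carbons of the propyl group, five carbons in all, and O2 stands on its terminal carbon. No ring is present on either side of the arrow, and neither side carries a formal charge. The reacting atoms are neighbours: C6 and C4 are directly bonded in the reactant, and H6 stands on C6. Between reactant and product, H6-C6 breaks and H6-C4 forms, in the same step, and C6-C4 rises to a double bond. The second hydrogen on C6, the propyl group and the methyl group on O2 keep the bonds they have as drawn. C4-O2 is drawn as a single bond on both sides of the arrow. What is new in the product, an enol ether, is the double bond between C6 and C4 and the hydrogen on C4: C4 now bears the former H6 and O2, and C6 bears one hydrogen and the propyl group. The double bond is drawn with the propyl group and the methoxy group on the same side. Counted from the reactant at its lowest located minimum; in this class one molecule passes through the saddle point; all at B3LYP-D3(BJ)/def2-SVP in the gas phase, the geometries and harmonic frequencies too. The energy that vibrations keep at absolute zero, the zero-point energy, differs between starting point and saddle point: that difference is added. In electronic energy 20.5 kcal/mol, with zero-point energy 18.2 kcal/mol: this reaction's correction comes to -2.3 kcal/mol. Four in five of 117 counted reactions of the class show a correction from -2.6 kcal/mol to -1.6 kcal/mol, median -2.0 kcal/mol. A margin of 0.6 kcal/mol around the electronic barrier less 2.0 kcal/mol took in at least four in five of these reactions: keep it for a further reaction. Here: 18.5 kcal/mol with the median correction, 18.2 kcal/mol by the calculation: 0.3 kcal/mol apart, inside the margin.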